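`CC(C)(C)[N+:1](=[CH2:3])[O-:2].CO[C:5]#[CH:4]>>CO[C:5]1=[CH:4][CH2:3][N:1](C(C)(C)C)[O:2]1`

`CC(C)(C)[N+:1](=[CH2:3])[O-:2].C[C:5]#[CH:4]>>CC(C)(C)[N:1]1[CH2:3][CH:4]=[C:5](C)[O:2]1`

One class holds both reactions shown: taken from left to right as drawn, either one is a 1,3-dipolar cycloaddition of a nitrone to an alkyne.

A single group changes from one member to the other: C5 bears a methoxy group in the methoxy member and a methyl group in the methyl member. The left-hand side of each reaction holds two molecules. One is the same nitrone in both, with N1 doubly bonded to C3 and singly bonded to O2, a positive formal charge on N1 and a negative formal charge on O2. The other is a terminal alkyne, with a triple bond between C4, which carries hydrogen, and C5. The right-hand side of each reaction is one molecule: a five-membered ring with one nitrogen atom, one oxygen atom and one carbon-carbon double bond. Two bonds stand there that the left-hand side lacks: C3-C4 and O2-C5. C3-N1 drops to a single bond, and C4-C5, triple on the left-hand side, is double on the right-hand side. No pair of bonded atoms is parted, and the formal charges on N1 and O2 are gone. On both sides the changed group sits on an atom whose bonds change: on the alkyne carbon C5 on the left-hand side, and on the ring carbon C5 on the right-hand side, where C5 is bonded to O2 and doubly bonded to C4.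

The reaction energies compared are electronic ones, from the single level B3LYP-D3(BJ)/def2-SVP; the structures of reactants and products were optimised once, in the gas phase, and both media use them; lower means further towards the negative; at 1.0 kcal/mol or less apart, two reaction energies are too close to call; one definition serves both members: right-hand side less left-hand side, taken between the separate, relaxed molecules of the two sides.

The methoxy member's reaction energy in the gas phase amounts to -57.7 kcal/mol, the methyl member's to -49.6 kcal/mol; the difference comes to 8.1 kcal/mol, and the lower value belongs to the methoxy member.

In a conductor-like polarizable continuum model of toluene, -54.6 kcal/mol is computed as the reaction energy of the methoxy member, -46.9 kcal/mol as that of the methyl member; the methoxy member's reaction energy is the lower of the two, by 7.7 kcal/mol.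

The methyl member's reaction energy less the methoxy member's equals the energy of an exchange on paper, in which the methyl member's reaction runs forwards and the methoxy member's backwards.

From the gas phase to the conductor-like model of toluene, +3.1 kcal/mol is the shift of the methoxy member's reaction energy and +2.7 kcal/mol that of the methyl member's; that takes the difference from +8.1 kcal/mol to +7.7 kcal/mol: a change of 0.4 kcal/mol.

For 482 counted pairs from 461 reactions of the class, by size, reaction energies shift by 2.9 kcal/mol in the median and differences change by 0.2 kcal/mol; eight in ten differences change by no more than 0.5 kcal/mol; a lower member is named in the gas phase in 315 pairs; in the conductor-like model of toluene that member stays lower in 299, gives way in none, and the call is too close in 16; this pair is one of the pairs counted for the class.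

If a further pair from the class is to be judged, take the difference as it stands in the gas phase and use that value in the conductor-like model of toluene: eight pairs out of ten stay within 0.5 kcal/mol; the lower member stays the lower in 299 of 315 pairs that can be ranked; one reaction energy alone shifts by 2.9 kcal/mol in the median, at least double the 0.2 kcal/mol of a difference; what is measured is the change of medium, not the error of the continuum model.

For this pair the rule is off by 0.4 kcal/mol, a miss within the 0.5 kcal/mol that covers eight pairs in ten; the ranking is the same both times: the methoxy member lies lower in the gas phase and in the conductor-like model of toluene.

How often such an estimate holds was counted on some computed cases of the class; for further cases it may hold less often.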